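In `O=C[C:8]([CH:6]=[CH2:7])=[CH2:4].COC(=O)C[CH:5]=[O:1]>>COC(=O)C[C@H:5]1[CH2:7][CH:6]=[C:8](C=O)[CH2:4][O:1]1` the formyl group sits on C8, which also carries the methylene end C4 and is joined to C6; C6 in turn carries the methylene end C7. In the other molecule C5 is an aldehyde carbon doubly bonded to O1, and a methylene group links C5 to the ester group. As drawn, from left to right, this step is a hetero-Diels-Alder reaction of a diene with a heterodienophile. The bonds C7-C5 and C4-O1 form, C6-C8 rises to a double bond, and C7-C6, C8-C4 and C5-O1 each drop to a single bond. The product holds a six-membered ring that contains O1.

The forecaster reasoned that the formyl group on C8 would pull electron density out of the diene. It argued that the aldehyde carbon would be somewhat electron-poor as well. The forecaster concluded that neither frontier-orbital pairing would be strongly favoured. The forecaster judged that this poor match would raise the barrier. For the energy of reaction, the forecaster reasoned that two pi bonds would be traded for two sigma bonds, one of them to oxygen. It expected the loss of diene conjugation to offset part of that gain. It thought that the strong carbonyl pi bond would also limit the energy released.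

Unless something else is named, an energy here is an electronic energy at ωB97M-V/def2-TZVP on geometries from B3LYP-D3(BJ)/def2-SVP in the gas phase and a barrier is counted from the separated molecules. The transition state computed for this step is the exo one. The calculation gives a 22.0 kcal/mol barrier above the separated molecules, in electronic energy at ωB97M-V/def2-TZVP//B3LYP-D3(BJ)/def2-SVP in the gas phase. The blind forecast of 29.0 kcal/mol for the barrier in electronic energy above the separated molecules at ωB97M-V/def2-TZVP//B3LYP-D3(BJ)/def2-SVP in the gas phase proved 7.0 kcal/mol too high.

That figure is only the first of several for one saddle point. Zero-point energy brings a 24.1 kcal/mol barrier above the separated molecules, in electronic energy with zero-point energy at ωB97M-V/def2-TZVP//B3LYP-D3(BJ)/def2-SVP in the gas phase. The enthalpy of activation is the enthalpy difference between the transition state and the starting point, with zero-point and thermal energy included and the entropy term left out. Its value here is a 23.1 kcal/mol barrier above the separated molecules, in enthalpy at ωB97M-V/def2-TZVP//B3LYP-D3(BJ)/def2-SVP in the gas phase. The free energy comes out as a 37.6 kcal/mol barrier above the separated molecules, in free energy (harmonic, 1 atm) at ωB97M-V/def2-TZVP//B3LYP-D3(BJ)/def2-SVP in the gas phase. The treatment of low modes after Grimme yields a 38.3 kcal/mol barrier above the separated molecules, in free energy (low modes after Grimme, 1 atm) at ωB97M-V/def2-TZVP//B3LYP-D3(BJ)/def2-SVP in the gas phase. The standard state is the remaining choice, and with it the harmonic treatment stands at a 35.8 kcal/mol barrier above the separated molecules, in free energy (harmonic, 1 M) at ωB97M-V/def2-TZVP//B3LYP-D3(BJ)/def2-SVP in the gas phase. Under that same standard state the Grimme treatment stands at a 36.4 kcal/mol barrier above the separated molecules, in free energy (low modes after Grimme, 1 M) at ωB97M-V/def2-TZVP//B3LYP-D3(BJ)/def2-SVP in the gas phase.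

The other possible zero is the complex that the two molecules form. Counted from the complex of the two partners the barrier in electronic energy at B3LYP-D3(BJ)/def2-SVP in the gas phase is 7.3 kcal/mol higher than counted from the separated molecules. The depth of the complex is no sharp number here: in a double-zeta basis close partners borrow each other's basis functions, and that lowers both the complex and the transition state by a few kcal/mol against the separated molecules. This complex is the minimum at the reactant end of the path. Counted from it, the computed climb is a 27.7 kcal/mol barrier above the complex of the two partners, in electronic energy at ωB97M-V/def2-TZVP//B3LYP-D3(BJ)/def2-SVP in the gas phase.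

The path shows a -21.7 kcal/mol reaction energy between the minima at the two ends of the path, in electronic energy at B3LYP-D3(BJ)/def2-SVP in the gas phase. The step has a -23.5 kcal/mol reaction energy between the minima at the two ends of the path, in electronic energy at ωB97M-V/def2-TZVP//B3LYP-D3(BJ)/def2-SVP in the gas phase. The molecules show a -33.7 kcal/mol reaction energy between the separate, relaxed molecules of the two sides, in electronic energy at ωB97M-V/def2-TZVP//B3LYP-D3(BJ)/def2-SVP in the gas phase. The blind forecast of -18.0 kcal/mol for the reaction energy in electronic energy between the separate, relaxed molecules of the two sides at ωB97M-V/def2-TZVP//B3LYP-D3(BJ)/def2-SVP in the gas phase proved 15.7 kcal/mol too high.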